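`O=[C:7]1[O:2][C@H:6]2[CH:5]=[CH:9][C@:10]1(F)[C:1](c1ccccn1)=[CH:3]2>>O=[C:7]=[O:2].F[c:10]1[cH:9][cH:5][cH:6][cH:3][c:1]1-c1ccccn1`

`O=[C:7]1[O:2][C@@H:6]2[CH:5]=[CH:9][C@@:10]1(F)[CH:1]=[CH:3]2>>O=[C:7]=[O:2].F[c:10]1[cH:9][cH:5][cH:6][cH:3][cH:1]1`

Taken from left to right as drawn, the one reaction is a retro-Diels-Alder loss of carbon dioxide from the bicyclic adduct of a 2-pyrone and an alkyne and so is the other.

Both members start from the same kind of bridged bicycle and give off the same small molecule. On the left-hand side of each stands one molecule, a bicyclic lactone. Its bridgehead carbons, C6 and C10, are linked by three bridges: the ester bridge through O2 and C7, and the two-carbon bridges C9-C5 and C1-C3, each drawn as a double bond. C10 carries the fluorine. On the right-hand side of each stand two molecules: carbon dioxide, made from C7, O2 and the carbonyl oxygen, and a benzene ring built from C1, C3, C5, C6, C9 and C10.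

Two bonds are gone: C10-C7 and C6-O2. No pair of atoms that stood apart on the left is newly joined on the right. O2-C7 rises to a double bond. The two double bonds and the four single bonds of the carbon skeleton on the left all appear as ring bonds of the benzene ring on the right.

The one change between the members is on C1. The 2-pyridyl member has a 2-pyridyl group there, and the hydrogen member has a hydrogen. On the left, C1 is an end of the C1-C3 double bond and is next to C10, where C10-C7 breaks. On the right, the group stands on the ring carbon next to the one bearing fluorine.

Right-hand side less left-hand side, taken between the separate, relaxed molecules of the two sides: that is either member's reaction energy; lower means further towards the negative; at 1.0 kcal/mol or less apart, two reaction energies are too close to call; the four numbers rest on the structures optimised at B3LYP-D3(BJ)/def2-SVP; only the level changes; the reaction energies stay electronic and in the gas phase.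

At B3LYP/def2-SVP, -56.8 kcal/mol is computed as the reaction energy of the 2-pyridyl member, -58.8 kcal/mol as that of the hydrogen member; the two differ by 2.0 kcal/mol, with the hydrogen member the lower.

The 2-pyridyl member's reaction energy at B3LYP-D3(BJ)/def2-SVP amounts to -51.3 kcal/mol, the hydrogen member's to -53.5 kcal/mol: a difference of 2.2 kcal/mol, and the hydrogen member lies lower.

On paper, the hydrogen member's reaction forwards and the 2-pyridyl member's backwards add up to an exchange, whose energy is the hydrogen member's reaction energy less the 2-pyridyl member's.

The 2-pyridyl member's reaction energy shifts by +5.5 kcal/mol between B3LYP/def2-SVP and B3LYP-D3(BJ)/def2-SVP; the hydrogen member's shifts by +5.3 kcal/mol; the difference reads -2.0 kcal/mol at B3LYP/def2-SVP and -2.2 kcal/mol at B3LYP-D3(BJ)/def2-SVP and so changes by 0.2 kcal/mol.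

For 326 pairs from 245 reactions of the class, the median sizes are 5.8 kcal/mol for the shift of a reaction energy and 0.2 kcal/mol for the change of a difference; in eight pairs out of ten the change stays at 0.4 kcal/mol or less; of 248 pairs with a lower member at B3LYP/def2-SVP, that member is still the lower at B3LYP-D3(BJ)/def2-SVP in 236, the other one in none, and the call is too close in 12; this pair is part of that count.

For a pair of the class that was not counted, the difference at B3LYP/def2-SVP serves as the estimate at B3LYP-D3(BJ)/def2-SVP, to within 0.4 kcal/mol eight times out of ten; the lower member stays the lower in 236 of 248 pairs that can be ranked; the 0.2 kcal/mol of a difference compares with 5.8 kcal/mol for a reaction energy on its own: at least double; whether either level is right in itself, these counts do not say.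

Carried over unchanged, this pair's difference would be off by 0.2 kcal/mol, within the 0.4 kcal/mol allowed; and the hydrogen member keeps the lower reaction energy from B3LYP/def2-SVP to B3LYP-D3(BJ)/def2-SVP.

How often such an estimate holds was counted on some computed cases of the class; for further cases it may hold less often.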